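The forecaster's first thought on seeing `C/[C:2](=[N:3]\C(=O)C#N)[CH2:4][OH:7]` and `C[CH:2]([NH:3]C(=O)C#N)[CH:4]=[O:7]` side by side is that two hydrogens should travel in one go. We can read the bookkeeping off the drawing ourselves. H4 sits on C4 and ends up on the neighbouring carbon C2. H7 sits on the hydroxyl oxygen O7 and ends up on the imine nitrogen N3. The C4-O7 bond rises to a double bond, and the C2-N3 bond drops to a single bond. The reacting atoms form a ring of six atoms at the saddle point.

Now the reasoning toward the guesses. The forecaster reasoned that H4 would have to bridge two carbons that are themselves bonded. It thought that such a tight three-centre arrangement would be costly, and it expected the barrier to be set by that carbon-to-carbon transfer. The transfer of H7 from oxygen to nitrogen was thought to be the cheaper component. The forecaster argued that the acyl cyanide group on N3 would make the nitrogen a weaker acceptor for H7, while it would make C2 more ready to receive H4, and it judged that these two effects should partly cancel. For the geometry, the forecaster pictured H4 roughly midway between its two carbons, with the new bond to C2 expected to be still stretched. It expected H7 to be shared between O7 and N3 but to stay closer to oxygen. On the position of the saddle point the forecaster concluded that it should be central.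

Let us go through what the calculation has on each item, beginning with geometry. We start with H4. In the optimised saddle point we find C2-H4 at 1.33 Å at the transition state, against C2-H4 at 1.11 Å at the product end of the path. The blind forecast of 1.40 Å for C2-H4 at the transition state came out 0.07 Å too long, which counts as a hit. The bond that H4 is leaving appears as C4-H4 at 1.48 Å, where it began as C4-H4 at 1.11 Å at the reactant end of the path.

Then H7. The hydroxyl bond starts as O7-H7 at 0.97 Å, and the saddle point has O7-H7 at 1.05 Å at the transition state. On that oxygen-hydrogen distance, the forecast of 1.25 Å for O7-H7 came out 0.20 Å too long. The contact to nitrogen stands as N3-H7 at 1.65 Å.

How does the vibration along the path divide itself over these four bonds? The saddle point carries a single imaginary frequency of 974i cm-1. In it, of the stretching of the four forming and breaking bonds in the imaginary mode, C4-H4 makes up 48%, and of the stretching of the four forming and breaking bonds in the imaginary mode, O7-H7 makes up 4%.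

Next we ask how high the climb is, and for that we need a convention: barriers are counted from the minimum at the reactant end of the path; unless something else is named they are given in electronic energy, in the gas phase, at ωB97M-V/def2-TZVP//B3LYP-D3(BJ)/def2-SVP. The computed result is a barrier of 39.8 kcal/mol in electronic energy above the minimum at the reactant end of the path at ωB97M-V/def2-TZVP//B3LYP-D3(BJ)/def2-SVP in the gas phase. As for the height, the blind forecast of 52.0 kcal/mol for the barrier in electronic energy above the minimum at the reactant end of the path at ωB97M-V/def2-TZVP//B3LYP-D3(BJ)/def2-SVP in the gas phase came out 12.2 kcal/mol too high.

What remains is where along the change the saddle point sits, and for that we turn to bond orders; charges are IAO charges and bond orders are Wiberg bond orders in the IAO basis, at B3LYP-D3(BJ)/def2-SVP. For the two bonds of H4, C4-H4 has covered 62% of the way to its product bond order at the transition state, and C2-H4 has covered 52% of the way to its product bond order. For the two bonds of H7, O7-H7 has covered 22% of the way to its product bond order, and N3-H7 has covered 20% of the way to its product bond order. Over the whole set, on average the four forming and breaking bonds stand at 39% of their change in bond order. Regarding the position, the blind forecast that the transition state would be central does not hold: the transition state is early.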